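`NC(=O)[CH:5]=[CH2:3].Fc1cc(F)cc([C:1](=[O:4])[O:7][OH:2])c1>>NC(=O)[C@H:5]1[CH2:3][O:2]1.Fc1cc(F)cc([C:1]([OH:4])=[O:7])c1`

`FC(F)(F)C(F)(F)[CH:5]=[CH2:3].Fc1cc(F)cc([C:1](=[O:4])[O:7][OH:2])c1>>FC(F)(F)C(F)(F)[C@@H:5]1[CH2:3][O:2]1.Fc1cc(F)cc([C:1]([OH:4])=[O:7])c1`

The two reactions shown share their class: either one, taken from left to right as drawn, is an epoxidation of an alkene by a peracid (the Prilezhaev reaction).

The single change between the two reactions is the group on C5: a carbamoyl group in the carbamoyl member, a pentafluoroethyl group in the pentafluoroethyl member. On the left-hand side of each reaction stand an alkene and a peracid. The alkene has the double bond C3-C5, with C3 as its methylene end and C5 as the carbon that holds the changed group. In the peracid, C1 has a double bond to O4 and a single bond to O7, O7 is joined to O2, and O2 is joined to H2. On the right-hand side of each reaction stand an epoxide and a carboxylic acid. The epoxide contains a three-membered ring. Its ring atoms are C3, C5 and O2. For both members, the right-hand side has the new bonds C3-O2, C5-O2 and H2-O4, and the bonds O2-H2 and O2-O7 are gone. C3-C5 drops to a single bond, C1-O4 drops to a single bond, and O7-C1 rises to a double bond. On both sides the changed group sits directly on C5, an atom whose bonds change. C1, O4, O7 and H2 stand in the other molecule.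

Structures are not part of the comparison: reactants and products are the gas-phase ones in both media; either member's reaction energy is a difference between the separate, relaxed molecules of the two sides: right-hand side less left-hand side; only the medium changes; the reaction energies stay electronic and at B3LYP-D3(BJ)/def2-SVP; which member has the lower, that is the more negative, reaction energy is said only for differences above 1.0 kcal/mol.

The carbamoyl member's reaction energy in the gas phase amounts to -49.5 kcal/mol, the pentafluoroethyl member's to -47.7 kcal/mol; the difference comes to 1.8 kcal/mol, and the lower value belongs to the carbamoyl member.

Taken in a conductor-like polarizable continuum model of acetonitrile, the reaction energy is -50.5 kcal/mol in the carbamoyl member's case and -50.4 kcal/mol in the pentafluoroethyl member's; with a difference of 0.1 kcal/mol no lower member is named.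

The difference, the pentafluoroethyl member's reaction energy less the carbamoyl member's, is itself a reaction energy: that of a formal exchange, the pentafluoroethyl member's reaction run forwards and the carbamoyl member's run backwards.

The carbamoyl member's reaction energy shifts by -1.0 kcal/mol between the gas phase and the conductor-like model of acetonitrile; the pentafluoroethyl member's shifts by -2.7 kcal/mol; the difference was +1.8 kcal/mol and becomes +0.1 kcal/mol: a change of 1.7 kcal/mol.

For this class the count runs over 570 pairs, which draw on 412 reactions: 0.3 kcal/mol is the median size of a difference's change, 2.7 kcal/mol that of a reaction energy's shift; in eight pairs out of ten the change is 0.8 kcal/mol or less; a lower member is named in the gas phase in 314 pairs; in the conductor-like model of acetonitrile that member stays lower in 288, gives way in none, and the call is too close in 26; this pair was itself counted.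

Looking ahead to the next pair of this class, the difference in the conductor-like model of acetonitrile can be put equal to the one in the gas phase, a rule that is off by 0.8 kcal/mol or less eight times out of ten; the ranking is kept in 288 of 314 ranked pairs; one reaction energy alone shifts by 2.7 kcal/mol in the median, at least double the 0.3 kcal/mol of a difference; agreement between the two settings is counted; the accuracy of the continuum model is a separate matter.

For this pair the rule is off by 1.7 kcal/mol, a miss outside the 0.8 kcal/mol that covers eight pairs in ten; in the gas phase the lower reaction energy belongs to the carbamoyl member; in the conductor-like model of acetonitrile the call is too close.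

How often such an estimate holds was counted on some computed cases of the class; for further cases it may hold less often.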